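Which bonds have to be made and broken in `C[C:7](=[CH2:2])[CH2:5][S:1][C:9]#[N:4]>>C[C:7]([CH2:2][N:4]=[C:9]=[S:1])=[CH2:5]`?

N4-C2 has to be made and S1-C5 has to be broken. The step drawn here, read from left to right, is a [3,3]-sigmatropic rearrangement of an allylic cyanate or thiocyanate to an isocyanate or isothiocyanate. The reactant, `[CH2:2]=[C:7](C)[CH2:5][S:1][C:9]#[N:4]`, is the thiocyanate: S1 is bonded to C5 on one side and to the cyano carbon C9 on the other, and C9 carries N4 through a triple bond. C5 is a methylene carbon joined to C7, and C7 bears a methyl group and is double-bonded to the methylene end C2. The product, `[CH2:5]=[C:7](C)[CH2:2][N:4]=[C:9]=[S:1]`, is the isothiocyanate: N4 stands on C2, and S1 is a terminal atom with C9 as its one partner. C7-C2 drops to a single bond, and C5-C7 rises to a double bond, with C5 as the new methylene end. N4-C9 drops to a double bond, and C9-S1 rises to a double bond.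

The energies are electronic, in the gas phase; one set of geometries, optimised at B3LYP-D3(BJ)/def2-SVP, serves both levels; by reaction energy is meant the difference between the reactant and the product, each at its lowest located minimum. At B3LYP-D3(BJ)/def2-SVP this step's reaction energy is -11.6 kcal/mol; at ωB97M-V/def2-TZVP it is -3.8 kcal/mol; the shift is +7.8 kcal/mol. Among the 378 steps counted for this class, the median shift is +5.6 kcal/mol and eight of ten fall between +2.3 kcal/mol and +8.8 kcal/mol; this step, one of those counted, lies inside that span. With a further step of this class in hand, the estimate of the reaction energy at ωB97M-V/def2-TZVP is the value at B3LYP-D3(BJ)/def2-SVP plus 5.6 kcal/mol, with a margin of 3.3 kcal/mol (how far the span above reaches from its median); that margin is on the change of level alone. For this step the rule yields -11.6 kcal/mol plus 5.6 kcal/mol, that is -6.0 kcal/mol; the value computed at ωB97M-V/def2-TZVP is -3.8 kcal/mol; 2.2 kcal/mol apart, inside the margin.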